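`COC(=O)O[C:4]1=[C:9](OC)[CH2:5][N:2]=[N:6][CH2:3]1`

The bonds to make and break start with C5-N2 and C3-N6 in this drawing: `COC(=O)O[C:4]1=[C:9](OC)[CH2:5][N:2]=[N:6][CH2:3]1>>COC(=O)O[C:4]([C:9](OC)=[CH2:5])=[CH2:3].[N:2]#[N:6]`. As drawn, from left to right, this step is a retro-Diels-Alder loss of dinitrogen from a 3,6-dihydropyridazine to a diene.

Both of those bonds break, and no bond forms between atoms that start apart. The reactant `COC(=O)O[C:4]1=[C:9](OC)[CH2:5][N:2]=[N:6][CH2:3]1` is a six-membered ring, read round as C4, C9, C5, N2, N6, C3. C4 and C9 are joined by a carbon-carbon double bond, and N2 and N6 by a nitrogen-nitrogen double bond. C5 and C3 are methylene carbons, each with two hydrogens and no other group. C4 carries a methyl carbonate group through an oxygen atom, and C9 carries a methoxy group. The two nitrogens leave as one molecule, `[N:2]#[N:6]`, in which N6-N2 is a triple bond. The other product is the open-chain diene `[CH2:5]=[C:9](OC)[C:4](=[CH2:3])OC(=O)OC`. C5-C9 rises to a double bond, C4-C3 rises to a double bond, and C9-C4 drops to a single bond.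

The level is B3LYP-D3(BJ)/def2-SVP throughout, and the kind of energy is electronic; the zero of every barrier is the reactant at its lowest located minimum; no structure was relaxed in a solvent model: each such model acts on the gas-phase geometries as they are. This step has a barrier of 11.5 kcal/mol in the gas phase and one of 11.3 kcal/mol in a conductor-like polarizable continuum model of acetonitrile, and the shift is -0.2 kcal/mol. Among the steps counted for the class, 345 in all, the shifts centre on a median of +1.9 kcal/mol, with eight of ten inside +0.8 kcal/mol to +2.3 kcal/mol; this step is one of the counted; it lies below that span. For a further step that belongs to this class, the estimate of the barrier in the conductor-like model of acetonitrile is the value in the gas phase plus 1.9 kcal/mol; that estimate has a margin of 1.1 kcal/mol, the farthest that the span runs from its median; the margin is as wide as the shift scatters in the class and says nothing of a model's accuracy; more than half of the median shift is margin here (1.1 kcal/mol of 1.9 kcal/mol): the direction carries to a further step, the size much less so. This step's barrier by the rule is 11.5 kcal/mol plus 1.9 kcal/mol, which is 13.4 kcal/mol, while the conductor-like model of acetonitrile gives 11.3 kcal/mol, and that leaves 2.1 kcal/mol, outside the margin; the barrier in the gas phase, left as it is, lies 0.2 kcal/mol from the value computed in the conductor-like model of acetonitrile: nearer than the rule's estimate.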